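Which bonds change in the step `COC(=O)[C:4]1=[CH:7][C@@H:5]2[C@@H](CO)[C@H](C)[C@H:6]1[O:2][C:1]2=O>>COC(=O)[C:4]1=[CH:6][C@@H](C)[C@H](CO)[CH:5]=[CH:7]1.O=[C:1]=[O:2]`, and what stands at its reacting atoms?

The step drawn here, read from left to right, is a retro-Diels-Alder loss of carbon dioxide from the bicyclic adduct of a 2-pyrone and an alkene.

At C4 of the reactant stands a methyl ester group, attached through its carbonyl carbon, and C4 is joined to C7 by the drawn double bond and to C6 by a single bond. C6 carries one hydrogen, the ring oxygen O2 and a neighbour bearing a methyl group. C5 carries one hydrogen, the lactone carbonyl carbon C1 and a neighbour bearing a hydroxymethyl group; its other ring partner is C7, which also carries one hydrogen. The reactant is a six-membered carbocycle with a bridge of two atoms, O2 and C1, spanning C5 and C6. C1 holds a carbonyl oxygen as well as O2.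

Two bonds break: C5-C1 and C6-O2. These cleavages release C1 with its two oxygens as carbon dioxide, in which O2-C1 rises to a double bond. In the carbocycle, C5-C7 rises to a double bond, C4-C6 rises to a double bond, and C7-C4 drops to a single bond. The product ring is a six-membered cyclohexadiene. Its ester group stands on C4, an inner carbon of the diene unit, whose outer carbons are C5 and C6.

A solvent model enters by single points alone, on the geometries optimised in the gas phase; the level is B3LYP-D3(BJ)/def2-SVP throughout, and the kind of energy is electronic; a barrier is counted from the reactant at its lowest located minimum. The barrier of this step is 32.1 kcal/mol in the gas phase, 31.7 kcal/mol in a conductor-like polarizable continuum model of toluene, and the shift is -0.4 kcal/mol. Among the steps counted for the class, 400 in all, eight of ten shifts lie from -1.2 kcal/mol to -0.3 kcal/mol, around a median of -0.9 kcal/mol; this step, itself counted, lies within that span. Turning to a further step of this class, the barrier in the conductor-like model of toluene is estimated as the one in the gas phase less 0.9 kcal/mol; that estimate has a margin of 0.6 kcal/mol, the farthest that the span runs from its median; the margin tells how well the one medium's barrier can stand in for the other's, nothing on the continuum model's accuracy; at 0.6 kcal/mol the margin is over half of the median's 0.9 kcal/mol: the rule says which way the barrier shifts rather than how far. With this step's own numbers the rule reads 32.1 kcal/mol less 0.9 kcal/mol, or 31.2 kcal/mol, and the calculation in the conductor-like model of toluene has 31.7 kcal/mol; the gap, 0.5 kcal/mol, lies inside the margin; with nothing taken off the gap would be 0.4 kcal/mol: on this step the rule does worse than leaving the barrier as it is.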